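The 2-fluorophenyl member is `C[C@@H:2]1[C:7](=[O:6])[CH2:8][CH:5]=[C:3]1c1ccccc1F>>C/[CH:2]=[C:3](/c1ccccc1F)[CH:5]=[CH2:8].[C-:7]#[O+:6]`, and the bromo member is `C[C@H:2]1[C:7](=[O:6])[CH2:8][CH:5]=[C:3]1Br>>C/[CH:2]=[C:3](/Br)[CH:5]=[CH2:8].[C-:7]#[O+:6]`. The two reactions shown share their class: either one, taken from left to right as drawn, is a cheletropic loss of carbon monoxide from a cyclic ketone to a diene.

In both reactions the left-hand side is one molecule, a five-membered ring of the atoms C2, C3, C5, C8 and C7, with the ketone carbon C7 between C2, which carries a methyl group, and the methylene carbon C8. The right-hand side of both is two molecules: an open-chain diene and carbon monoxide, made of C7 and O6. The ring is gone on that side. C2-C7 and C8-C7 break, and these are the two bonds that the left-hand side has and the right-hand side has not. C2-C3 rises to a double bond and C5-C8 rises to a double bond, while C3-C5 drops to a single bond. C7-O6, a double bond on the left-hand side, is a triple bond in carbon monoxide. The one group that is changed is the substituent on C3: the 2-fluorophenyl member carries a 2-fluorophenyl ring there, the bromo member a bromine atom. On the left-hand side this group stands on C3, an atom of both C2-C3 and C3-C5 and a direct neighbour of C2, one end of a breaking bond. On the right-hand side it stands on the inner diene carbon C3, bonded to C2 and C5.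

Reactants and products keep the structures optimised at B3LYP-D3(BJ)/def2-SVP, at whichever level their energy is computed; lower means further towards the negative; at 1.0 kcal/mol or less apart, two reaction energies are too close to call; for both members the reaction energy is taken between the separate, relaxed molecules of the two sides, right-hand side less left-hand side; the four reaction energies are electronic energies, computed for the gas phase. The 2-fluorophenyl member has a reaction energy of 28.6 kcal/mol at B3LYP/def2-SVP, the bromo member one of 25.2 kcal/mol: a difference of 3.4 kcal/mol, and the bromo member lies lower. The 2-fluorophenyl member's reaction energy at B3LYP-D3(BJ)/def2-SVP amounts to 32.5 kcal/mol, the bromo member's to 29.2 kcal/mol; the two differ by 3.3 kcal/mol, with the bromo member the lower. Run the bromo member's reaction forwards and the 2-fluorophenyl member's backwards, on paper: the energy of that exchange is the bromo member's reaction energy less the 2-fluorophenyl member's. The 2-fluorophenyl member's reaction energy shifts by +3.9 kcal/mol between B3LYP/def2-SVP and B3LYP-D3(BJ)/def2-SVP; the bromo member's shifts by +4.0 kcal/mol; with its sign, the difference is -3.4 kcal/mol before and -3.3 kcal/mol after the change, 0.1 kcal/mol apart. For this class the count runs over 320 pairs, which draw on 264 reactions: the median sizes are 3.9 kcal/mol for the shift of a reaction energy and 0.2 kcal/mol for the change of a difference; in eight pairs out of ten the change stays at 0.4 kcal/mol or less; of 192 pairs with a lower member at B3LYP/def2-SVP, that member is still the lower at B3LYP-D3(BJ)/def2-SVP in 178, the other one in none, and the call is too close in 14; this pair was itself counted. If a further pair from the class is to be judged, take the difference as it stands at B3LYP/def2-SVP and use that value at B3LYP-D3(BJ)/def2-SVP: eight pairs out of ten stay within 0.4 kcal/mol; in 178 of the 192 ranked pairs the lower member stays the same; the 0.2 kcal/mol of a difference compares with 3.9 kcal/mol for a reaction energy on its own: at least double; the counts compare one setting with the other and give no verdict on either level. Carried over unchanged, this pair's difference would be off by 0.1 kcal/mol, within the 0.4 kcal/mol allowed; at B3LYP/def2-SVP as at B3LYP-D3(BJ)/def2-SVP, the lower reaction energy belongs to the bromo member.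

How often such an estimate holds was counted on some computed cases of the class; for further cases it may hold less often.

With the geometries unchanged, a better level, ωB97M-V/def2-TZVP, gives reaction energies of +27.3 kcal/mol for the 2-fluorophenyl member and +25.0 kcal/mol for the bromo member.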